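`C[Si](C)(C)[N:4]=[N+:8]=[N-:7].Brc1ccc([C:2]#[CH:5])cc1>>C[Si](C)(C)[n:4]1[n:8][n:7][cH:5][c:2]1-c1ccc(Br)cc1`

`C[Si](C)(C)[N:4]=[N+:8]=[N-:7].Fc1ccccc1[C:2]#[CH:5]>>C[Si](C)(C)[n:4]1[n:8][n:7][cH:5][c:2]1-c1ccccc1F`

One class holds both reactions shown: taken from left to right as drawn, either one is a 1,3-dipolar cycloaddition of an azide to an alkyne.

The 4-bromophenyl member and the 2-fluorophenyl member have the same azide on the left-hand side: a trimethylsilyl group is bonded to N4, at one end of the nitrogen chain N4, N8, N7. Beside the azide, each member has a terminal alkyne, with the triple bond C2-C5, a hydrogen on C5 and an aryl ring on C2. The right-hand side of each member is a single molecule, and every atom of the left-hand side is in it. Its centre is a five-membered triazole ring made of N4, N8, N7, C5 and C2, with the trimethylsilyl group on N4.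

Two bonds are new on the right-hand side: N4-C2 and N7-C5. The triple bond C2-C5 is gone, and a ring bond joins those two atoms instead. N4-N8 drops to a single bond. The formal charges on N8 and N7 are gone as well.

The one group that is changed is the aryl ring on C2: a 4-bromophenyl group in one member, a 2-fluorophenyl group in the other. On both sides of each reaction, this ring is bonded directly to C2, an atom whose bonds change. The bromine stands further off, on the ring carbon opposite the one bonded to C2. The fluorine stands on a ring carbon directly next to the one bonded to C2.

The same structures, optimised at B3LYP-D3(BJ)/def2-SVP, are used for both kinds of energy, and the harmonic frequencies come from that level; a difference of 1.0 kcal/mol or less is too close to call; above that, the lower reaction energy is the more negative or less positive one; for both members the reaction energy is taken between the separate, relaxed molecules of the two sides, right-hand side less left-hand side; neither the level nor the medium changes: each number is a reaction energy at B3LYP-D3(BJ)/def2-SVP in the gas phase; the zero-point-corrected energy of a molecule is its electronic energy together with what its harmonic vibrations hold at absolute zero.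

In electronic energy, -65.8 kcal/mol is computed as the reaction energy of the 4-bromophenyl member, -67.7 kcal/mol as that of the 2-fluorophenyl member: a difference of 1.9 kcal/mol, and the 2-fluorophenyl member lies lower.

In the zero-point-corrected energy the 4-bromophenyl member shows a reaction energy of -61.3 kcal/mol, the 2-fluorophenyl member one of -63.1 kcal/mol: the 2-fluorophenyl member is lower in reaction energy by 1.8 kcal/mol.

The 2-fluorophenyl member's reaction energy less the 4-bromophenyl member's equals the energy of an exchange on paper, in which the 2-fluorophenyl member's reaction runs forwards and the 4-bromophenyl member's backwards.

The step from electronic energy to the zero-point-corrected energy changes the reaction energy of the 4-bromophenyl member by +4.5 kcal/mol and that of the 2-fluorophenyl member by +4.6 kcal/mol; the difference reads -1.9 kcal/mol in electronic energy and -1.8 kcal/mol in the zero-point-corrected energy and so changes by 0.1 kcal/mol.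

In this class, where 697 pairs of 504 reactions are counted, the median sizes are 5.0 kcal/mol for the shift of a reaction energy and 0.1 kcal/mol for the change of a difference; in eight pairs out of ten the change stays at 0.3 kcal/mol or less; a lower member can be named in electronic energy in 438 pairs: in the zero-point-corrected energy the same member is lower in 424, the other in none, and the call is too close in 14; the pairs counted for the class include this pair.

For one more pair from the class, the difference in the zero-point-corrected energy can be put equal to the one in electronic energy, a rule that is off by 0.3 kcal/mol or less eight times out of ten; the lower member stays the lower in 424 of 438 pairs that can be ranked; for a single reaction energy the median shift is 5.0 kcal/mol: at least twice a difference's 0.1 kcal/mol; what is measured is the change of the kind of energy, not the error of the harmonic treatment.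

This pair's own difference changes by 0.1 kcal/mol between the two settings, within the rule's 0.3 kcal/mol; and the 2-fluorophenyl member keeps the lower reaction energy from electronic energy to the zero-point-corrected energy.

How often such an estimate holds was counted on some computed cases of the class; for further cases it may hold less often.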